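I start with what is drawn. The nitrone is `C=CC[N+:4](=[CH2:2])[O-:3]`. C2 is a bare methylene end, O3 carries the negative formal charge, and N4 bears an allyl group. The other molecule is `CO[C:6](C)=[CH2:7]`. C6 holds a methyl and a methoxy group, and C7 is a terminal methylene. C2-C6 forms and O3-C7 forms. That closes the ring drawn in `C=CC[N:4]1[CH2:2][C@:6](C)(OC)[CH2:7][O:3]1`, in which C6 is a carbon with four non-hydrogen neighbours. The reacting atoms form a ring of five atoms at the saddle point, and the arrangement is exo. Endo and exo go by the alkene's methyl group here, and not by its ether group.

What would I expect before any number? The forecaster reasoned that the methoxy group pushes electron density onto C7. It thought that the natural pairing would therefore join C2 to C7 and O3 to C6, the opposite of this path. The forecaster argued that C2 must also approach a carbon already carrying two groups, so the barrier should sit near the upper end for such additions. For the reaction energy, the forecaster reasoned that each partner trades a pi bond for a sigma bond, so the value should be clearly negative. It thought that the new quaternary centre and the lost conjugation of the methoxy oxygen would trim that somewhat.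

Now I need an energy, and a convention for it: what follows is electronic energy at ωB97M-V/def2-TZVP on geometries from B3LYP-D3(BJ)/def2-SVP in the gas phase wherever nothing else is named, with each barrier counted from the separated molecules. For the climb I get a barrier in electronic energy above the separated molecules at ωB97M-V/def2-TZVP//B3LYP-D3(BJ)/def2-SVP in the gas phase that comes to 21.0 kcal/mol. On the height, the blind forecast of 19.0 kcal/mol for the barrier in electronic energy above the separated molecules at ωB97M-V/def2-TZVP//B3LYP-D3(BJ)/def2-SVP in the gas phase lies 2.0 kcal/mol under the calculated value and counts as a hit. The product side comes with a reaction energy in electronic energy between the separate, relaxed molecules of the two sides at ωB97M-V/def2-TZVP//B3LYP-D3(BJ)/def2-SVP in the gas phase that comes to -27.8 kcal/mol. The blind forecast of -27.0 kcal/mol for the reaction energy in electronic energy between the separate, relaxed molecules of the two sides at ωB97M-V/def2-TZVP//B3LYP-D3(BJ)/def2-SVP in the gas phase lies 0.8 kcal/mol over the calculated value and counts as a hit.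

One saddle point, several barriers. I go through the kinds of energy. With vibrations at rest included, I find a barrier in electronic energy with zero-point energy above the separated molecules at ωB97M-V/def2-TZVP//B3LYP-D3(BJ)/def2-SVP in the gas phase that comes to 22.0 kcal/mol. Next, going from electronic energy to enthalpy at B3LYP-D3(BJ)/def2-SVP in the gas phase moves the barrier, counted from the separated molecules, by 0.5 kcal/mol, which counts as about the same. The free energy of activation is the free energy of the transition state minus that of the chosen starting point, thermal and entropic terms included. In harmonic form the calculation has a barrier in free energy (harmonic, 1 atm) above the separated molecules at ωB97M-V/def2-TZVP//B3LYP-D3(BJ)/def2-SVP in the gas phase that comes to 34.9 kcal/mol. Treating the low modes differently leaves a barrier in free energy (low modes after Grimme, 1 atm) above the separated molecules at ωB97M-V/def2-TZVP//B3LYP-D3(BJ)/def2-SVP in the gas phase that comes to 35.5 kcal/mol. Changing the standard state as well leaves a barrier in free energy (low modes after Grimme, 1 M) above the separated molecules at ωB97M-V/def2-TZVP//B3LYP-D3(BJ)/def2-SVP in the gas phase that comes to 33.6 kcal/mol.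

Now the starting point. The two partners can form a complex, and the count may begin there. From that zero the computed value is a barrier in electronic energy above the complex of the two partners at ωB97M-V/def2-TZVP//B3LYP-D3(BJ)/def2-SVP in the gas phase that comes to 21.1 kcal/mol. For the same zero there is also a barrier in free energy (low modes after Grimme, 1 atm) above the complex of the two partners at ωB97M-V/def2-TZVP//B3LYP-D3(BJ)/def2-SVP in the gas phase that comes to 23.0 kcal/mol.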